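I start with the bonds in `C[C:4]#[N+:9][S-:7].CCC[C:2]#[N:1]>>CCC[c:2]1[s:7][n:9][c:4](C)[n:1]1`: C4-N1 has to form, and S7-C2 has to form. The step drawn here, read from left to right, is a 1,3-dipolar cycloaddition of a nitrile sulfide to a cyano group. Partner A is `C[C:4]#[N+:9][S-:7]`, which bears C4, S7 and N9, and partner B is `CCC[C:2]#[N:1]`, which bears N1 and C2. No bond breaks outright. C4-N9 and N1-C2 are triple bonds on the left, and both end inside the ring on the right. That ring has five atoms: one sulfur, two nitrogens and two carbons. Partner A brings three of them and partner B brings two. In partner A, N9 bears a plus charge and S7 a minus charge, with C4 on the other side of N9. C4 carries the methyl group. C2 carries the propyl chain. So C4 meets N1, and S7 meets C2.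

Now my questions. Is there an intermediate on the way? How long are the new bonds at the saddle point? Which of them has come further? Which partner gives electrons? What does bending each partner cost? How high is the climb, and where does the step end?

I take the path itself. The path runs in one stage. The saddle point shows 2.06 Å for C4-N1 and 2.62 Å for S7-C2 at the transition state, with a single imaginary frequency of 351i cm-1. The finished ring has a C4-N1 distance of 1.38 Å at the product end of the path and an S7-C2 distance of 1.74 Å.

Next, how far has each bond come? Charges are IAO charges and bond orders are Wiberg bond orders in the IAO basis, at B3LYP-D3(BJ)/def2-SVP. The new bonds show a C4-N1 bond order of 0.30 at the transition state and an S7-C2 bond order of 0.26. The two triple bonds of the drawing show a C4-N9 bond order of 2.23 and an N1-C2 bond order of 2.58. On average the two forming bonds stand at 23% of their change in bond order. At the transition state, C4-N1 and S7-C2 are about equally far along. The saddle point is early.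

I commit to that and turn to the energies. Unless the sentence names something else, read every energy as enthalpy at B3LYP-D3(BJ)/def2-TZVP on geometries from B3LYP-D3(BJ)/def2-SVP in the gas phase and every barrier as measured from the complex of the two partners. Which way do the electrons go? Partner A has given up 0.05 e of charge at the transition state, and partner B has taken up 0.05 e of charge at the transition state. The orbitals come next: the gap from the HOMO of partner A to the LUMO of partner B at B3LYP-D3(BJ)/def2-SVP, 6.3 eV, is smaller than the gap from the HOMO of partner B to the LUMO of partner A at B3LYP-D3(BJ)/def2-SVP, 8.7 eV.

What does the bending cost? The electronic distortion energy of partner B at B3LYP-D3(BJ)/def2-SVP in the gas phase, 5.6 kcal/mol, is smaller than that of partner A, 16.9 kcal/mol. Against that stands an electronic interaction energy of -18.7 kcal/mol between the two distorted partners at the transition state at B3LYP-D3(BJ)/def2-SVP in the gas phase.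

How high is the climb? I get a 15.1 kcal/mol barrier at B3LYP-D3(BJ)/def2-TZVP//B3LYP-D3(BJ)/def2-SVP in the gas phase, in enthalpy, above the complex of the two partners.

Where does the step end? Closing the ring brings a -36.9 kcal/mol reaction energy at B3LYP-D3(BJ)/def2-TZVP//B3LYP-D3(BJ)/def2-SVP in the gas phase, in enthalpy, between the minima at the two ends of the path.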